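The bond to be made in `Fc1c(F)c(N2CCc3s[cH:6][cH:7]c3C2)c(F)c2n(cc(C(O)=O)c(c21)=O)C1CC1.[CH3:9]>>c1(c2c(c(c(F)c1N1CC3[CH:7][C@H:6](SC=3CC1)[CH3:9])F)c(=O)c(cn2C1CC1)C(O)=O)F` is C6-C9, and no drawn bond has to break. C6-C7, a bond of the five-membered ring, turns into a single bond in the product. The drawing shows an attack of a small carbon radical at a ring carbon of a five-membered aromatic ring. C9 is the carbon of the methyl radical. In the reactant, C6 carries one hydrogen and is bonded to the ring sulfur and to C7. C7 carries one hydrogen and is bonded to a ring-fusion carbon. The two fusion carbons also belong to a six-membered ring, whose nitrogen is attached to a fluorine-bearing benzene ring. In the product, C6 bears its hydrogen and the methyl group and is a stereocentre, C7 is drawn with the unpaired electron, and the two fusion carbons are joined by a double bond. Two questions concern the geometry. How far apart are C6 and C9 at the saddle? How far has the ring bond changed there? The forming bond appears with a C6-C9 length of 2.25 Å at the transition state and C6-C9 at 1.53 Å at the product end. The ring bond shows C6-C7 measuring 1.36 Å in the path's first minimum, C6-C7 at 1.39 Å at the saddle and C6-C7 at 1.50 Å at the end of the path. How high does the barrier lie, and where does the step finish? For the energies, barriers count from the separated molecules, in gas-phase electronic energy. Behind structures and energies stands OrbMol v2, which is a neural network potential. The calculation finds a 7.2 kcal/mol barrier. For the step as a whole it finds a -28.4 kcal/mol reaction energy between the isolated, relaxed molecules of both sides. A single initial conformer lies behind the barrier. The potential was built to copy ωB97M-V/def2-TZVPD. To match DFT on like steps, the energy of the separated reactants was raised by four tenths of a kcal/mol.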